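`CC(C)C[C:3]1([C:2](=[O:9])[N-:1][Br:8])CC1`

Question: which bonds change in this step, what does the transition state look like, and how high is the barrier?

Answer: The substrate holds a three-membered carbon ring. One ring carbon, C3, bears an isobutyl chain and the carbonyl carbon C2. C2 carries O9 and the negatively charged nitrogen N1, and N1 holds Br8. As drawn, the reaction is `CC(C)C[C:3]1([C:2](=[O:9])[N-:1][Br:8])CC1>>CC(C)C[C:3]1([N:1]=[C:2]=[O:9])CC1.[Br-:8]`. As drawn, from left to right, this step is a Hofmann rearrangement of an N-haloamide anion to an isocyanate and a halide ion.

Comparing the two sides, C3-N1 forms, while C3-C2 and N1-Br8 break, and C2-N1 rises to a double bond. C3 thus changes its partner from C2 to N1, and bromine departs as the anion. Does all this take one stage or several? The path has a single stage.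

What does the saddle point look like? The path starts from C3-C2 at 1.53 Å at the reactant end of the path and N1-Br8 at 1.96 Å and finishes with C3-N1 at 1.42 Å at the product end of the path. The optimised saddle point has lengths of 2.03 Å for C3-N1 and 1.65 Å for C3-C2 and 2.57 Å for N1-Br8 at the transition state, and it carries a single imaginary frequency of 424i cm-1.

How far has each bond come there? Bond orders are Wiberg bond orders in the IAO basis and charges are IAO charges, at B3LYP-D3(BJ)/ma-def2-SVP (with p functions on hydrogen). N1-Br8 stands at 66% of its change in bond order at the transition state, and C3-N1 stands at 28% of its change in bond order. Which of the two bonds at N1 moves first? Along the path C3-N1 lags behind N1-Br8. How much remains of the two breaking bonds? The bond order of C3-C2 at the transition state, 0.62, is larger than that of N1-Br8, 0.31. Where does the saddle point lie between the two ends? The transition state is central, and on average the three forming and breaking bonds stand at 42% of their change in bond order at the transition state.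

Where does the negative charge go on the way there? Br8 starts with -0.12 e on Br8 at the reactant end of the path and stands at -0.72 e on Br8 at the transition state. For N1 the pair is -0.57 e on N1 at the reactant end of the path and -0.35 e on N1 at the transition state.

How high is the climb, and where does the step end? Energies are given in electronic energy at ωB97M-V/def2-TZVP//B3LYP-D3(BJ)/ma-def2-SVP (with p functions on hydrogen) in a conductor-like polarizable continuum model of water and a barrier is counted from the minimum at the reactant end of the path, unless something else is named; the geometries were optimised in that medium too. For this step the calculation gives a 17.7 kcal/mol barrier in electronic energy above the minimum at the reactant end of the path at ωB97M-V/def2-TZVP//B3LYP-D3(BJ)/ma-def2-SVP (with p functions on hydrogen) in a conductor-like polarizable continuum model of water. The isocyanate and the bromide ion complete the step with a reaction energy that comes to -41.0 kcal/mol in electronic energy between the minima at the two ends of the path at ωB97M-V/def2-TZVP//B3LYP-D3(BJ)/ma-def2-SVP (with p functions on hydrogen) in a conductor-like polarizable continuum model of water.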